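What sits on the reacting atoms in `O=C1CC[N+:6](=[CH2:9])[N-:2]1.Clc1cccc([C:8]#[CH:7])c1>>O=C1CC[N:6]2[CH2:9][C:8](c3cccc(Cl)c3)=[CH:7][N:2]12`? In the left-hand molecule N6 carries the positive charge and a double bond to the methylene carbon C9. Its neighbour N2 carries the negative charge and is bonded to the carbonyl carbon of the ring. In the right-hand molecule C7 is the alkyne end with the hydrogen, and C8 bears the aryl ring, whose chlorine stands meta. What must change? The new bonds are C9-C8 and N2-C7. C9-N6 drops to a single bond, and C8-C7 is drawn double in the product. As drawn, from left to right, this step is a 1,3-dipolar cycloaddition of an azomethine imine to an alkyne.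

How high should the climb be, judged from these structures alone? The forecaster reasoned that the carbonyl group would stabilise the dipole to a moderate degree. Such a dipole should be less reactive than a simple acyclic azomethine imine. The forecaster judged the alkyne to be an ordinary partner that was not strongly activated. And how much energy should the step release? The forecaster reasoned that two new sigma bonds would replace one pi bond of the alkyne and the charge-separated pi system of the dipole. The new double bond should be conjugated with the aryl ring, and the nitrogen lone pair should stay conjugated with the carbonyl group.

Which energy is meant when one speaks of the barrier? Unless something else is named, an energy here is an electronic energy at ωB97M-V/def2-TZVP on geometries from B3LYP-D3(BJ)/def2-SVP in the gas phase and a barrier is counted from the separated molecules. How high, then, is the saddle point on those terms? The calculation finds a barrier of 10.0 kcal/mol above the separated molecules, in electronic energy at ωB97M-V/def2-TZVP//B3LYP-D3(BJ)/def2-SVP in the gas phase. The blind forecast of 17.0 kcal/mol for the barrier in electronic energy above the separated molecules at ωB97M-V/def2-TZVP//B3LYP-D3(BJ)/def2-SVP in the gas phase lies 7.0 kcal/mol over the calculated value.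

One method gives one number, so what becomes of it when the method changes and the geometries stay? The barrier in electronic energy above the separated molecules in the gas phase, always with the saddle point and the minima on both sides as optimised at B3LYP-D3(BJ)/def2-SVP, comes to 6.2 kcal/mol at B3LYP-D3(BJ)/def2-SVP, 5.5 kcal/mol at B3LYP-D3(BJ)/6-31G(d), 10.3 kcal/mol at ωB97X-D/6-311+G(d,p), 7.9 kcal/mol at ωB97X-D/def2-SVP and 10.0 kcal/mol at ωB97M-V/def2-TZVP. How far does each level stand from the one that supplied the geometries? Begin with the pair that shares its functional: in electronic energy in the gas phase, the change from B3LYP-D3(BJ)/def2-SVP to B3LYP-D3(BJ)/6-31G(d)//B3LYP-D3(BJ)/def2-SVP moves the barrier, counted from the separated molecules, by 0.7 kcal/mol: the two values count as about the same. Then comes the pair that shares its basis set: in electronic energy in the gas phase, the change from B3LYP-D3(BJ)/def2-SVP to ωB97X-D/def2-SVP//B3LYP-D3(BJ)/def2-SVP raises the barrier, counted from the separated molecules, by 1.7 kcal/mol. Last stands the pair that differs in both: in electronic energy in the gas phase, the change from B3LYP-D3(BJ)/def2-SVP to ωB97X-D/6-311+G(d,p)//B3LYP-D3(BJ)/def2-SVP raises the barrier, counted from the separated molecules, by 4.1 kcal/mol.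

Where does the step lead once the barrier is passed? The path ends with a reaction energy that comes to -52.8 kcal/mol between the minima at the two ends of the path, in electronic energy at ωB97M-V/def2-TZVP//B3LYP-D3(BJ)/def2-SVP in the gas phase. The geometry's own level gives a reaction energy that comes to -54.5 kcal/mol between the minima at the two ends of the path, in electronic energy at B3LYP-D3(BJ)/def2-SVP in the gas phase. The calculation adds a reaction energy that comes to -59.7 kcal/mol between the separate, relaxed molecules of the two sides, in electronic energy at ωB97M-V/def2-TZVP//B3LYP-D3(BJ)/def2-SVP in the gas phase. The blind forecast of -48.0 kcal/mol for the reaction energy in electronic energy between the separate, relaxed molecules of the two sides at ωB97M-V/def2-TZVP//B3LYP-D3(BJ)/def2-SVP in the gas phase lies 11.7 kcal/mol over the calculated value.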